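A: How high is the barrier to the ring turn in these compounds?

B: Begin with the drawings. Here is molecule A, `c1cc(ncc1-c1ccccc1)NC(Cn1n[n:4][c:5](-[c:3]2[c:6](C(F)(F)[F:2])ccc[cH:1]2)[c:8]1-[c:7]1ccccc1)=O`, where the bond C3-C5 joins a benzene ring to a triazole. Here is molecule B, `[c:15]1(-[n:16]2[n:19]c(C(F)(F)F)[cH:11][c:13]2-[c:9]2sc(-c3cc(S(=O)(C)=O)ccc3)c[cH:10]2)[c:17](C(F)(F)[F:14])ccc[cH:18]1`, where the bond N16-C15 joins a pyrazole to a benzene ring.

A: Each shows a rotation around the bond that joins two aromatic rings, through the flat form. And what supplies the numbers for that turn?

B: The source of energies and structures is OrbMol v2, which is a neural network potential.

A: Then read the drawings for me. What is alike at the two moving parts, and what differs?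

B: Both bonds link a benzene ring to an aromatic ring with neighbouring nitrogens. They differ at the azole end: molecule A is attached through the ring carbon C5, and molecule B through the ring nitrogen N16.

A: What sits on either side of each bond?

B: Around C3-C5 of molecule A, C1 bears a hydrogen, C6 bears a trifluoromethyl group, N4 is bare and C8 bears an aryl ring. Around N16-C15 of molecule B, C17 bears a trifluoromethyl group, C18 bears a hydrogen, C13 bears an aryl ring and N19 is bare. The aryl ring on C8 is a phenyl ring, and the one on C13 is a thiophene, attached at C9.

A: Which atoms meet as the rings pass through the plane?

B: In the flat form of molecule A C6 lines up with N4, and C1 with C8. In the flat form of molecule B C13 lines up with C18, and N19 with C17. The pairing is the same in kind at both bonds.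

A: Is the rest of each molecule the same as well?

B: The molecules differ in more than the groups next to the axis. Molecule A carries an amide arm on a triazole nitrogen, and that arm ends in a pyridine bearing a phenyl ring. Molecule B carries a trifluoromethyl group on the pyrazole and a phenyl ring with a methylsulfonyl group on the thiophene.

A: What stands behind the numbers?

B: The potential imitates ωB97M-V/def2-TZVPD.

A: And what do they describe?

B: Barriers start from the starting form, as gas-phase electronic energy. The first path climbs to a saddle point 5.6 kcal/mol above the start for molecule A. One starting conformer of each molecule was followed.

A: How does that path run?

B: The twist of one ring against the other of molecule A moves from about 65° through 3° in the transition structure to about 70°. C8-C7 of molecule A turns as well on the way. Where C6 of molecule A passes N4, F2···N4 closes to 2.71 Å in the transition state. End minus start of molecule A comes to 0.4 kcal/mol, and the two count as level.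

A: And the second path?

B: It crosses a barrier of 11.6 kcal/mol for molecule B. In the first minimum the twist about N16-C15 of molecule B is about 70°, at the saddle point 1°, in the second minimum about 70°. Where C13 of molecule B passes C18, C9···H18 closes to 2.20 Å in the transition state. Where N19 of molecule B passes C17, N19···F14 closes to 2.64 Å at the transition state. The group joined through C9-C13 of molecule B turns as well. End minus start of molecule B comes to 0.3 kcal/mol, and the two count as level.

A: How many saddle points were located?

B: Each molecule has one located transition state here, and others may exist.

A: Which molecule has the higher barrier?

B: Molecule B has the higher barrier, 6.0 kcal/mol above that of molecule A.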